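`COC(=O)C[C:2]1=[CH:5][CH:4]=[CH:8][CH2:3][S:1](=O)(=O)[CH2:9]1>>COC(=O)C[C:2](/[CH:5]=[CH:4]\[CH:8]=[CH2:3])=[CH2:9].O=[S:1]=O`

`CO[C:2]1=[CH:5][CH:4]=[CH:8][CH2:3][S:1](=O)(=O)[CH2:9]1>>CO[C:2](/[CH:5]=[CH:4]\[CH:8]=[CH2:3])=[CH2:9].O=[S:1]=O`

Read from left to right, both reactions drawn here are of one class: each is a cheletropic loss of sulfur dioxide from a 2,7-dihydrothiepine 1,1-dioxide to a hexa-1,3,5-triene whose middle double bond is cis along the chain.

The single change between the two structures is the group on C2: the (methoxycarbonyl)methyl member carries a methylene that bears the ester group, joined to C2 through carbon, and the methoxy member carries a methoxy group, joined to C2 through oxygen. The rest of the two molecules is the same. Each reactant is a seven-membered ring of six carbons and one sulfur. S1 bears two oxygens and is bonded to the ring methylene carbons C3 and C9. The ring runs from C9 through C2, C5, C4 and C8 to C3, with C5-C2 and C8-C4 as its double bonds. In both reactions C3-S1 and C9-S1 break, and no new bond joins two atoms that were apart. In the same step C3-C8, C4-C5 and C2-C9 each rise to a double bond, while C8-C4 and C5-C2 each drop to a single bond. C2 itself has no bond to sulfur; it is bonded to C9, which loses its bond to S1. The varied group therefore stands next to a reacting atom. Each reaction gives sulfur dioxide, holding S1 and its two oxygens, and an open chain from C9 to C3 with the varied group still on C2.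

The level and the medium stay the same throughout: B3LYP-D3(BJ)/def2-SVP, in the gas phase; one set of geometries, from B3LYP-D3(BJ)/def2-SVP, serves both kinds of energy, and the harmonic frequencies come from there too; a barrier means, for both members, the height above the reactant at its lowest located minimum; at 1.0 kcal/mol or less a gap counts as too close to call; the free energies are for 298.15 K, each molecule taken as an ideal gas at 1 atm.

In electronic energy one finds a barrier of 20.3 kcal/mol for the (methoxycarbonyl)methyl member and of 17.4 kcal/mol for the methoxy member; the methoxy member's is the lower by 2.9 kcal/mol.

In free energy the barrier is 16.3 kcal/mol for the (methoxycarbonyl)methyl member and 14.6 kcal/mol for the methoxy member: the methoxy member has the lower one, by 1.7 kcal/mol.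

Going from electronic energy to free energy, the barrier of the (methoxycarbonyl)methyl member moves by -4.0 kcal/mol, that of the methoxy member by -2.8 kcal/mol: the gap (the methoxy member's barrier less the (methoxycarbonyl)methyl member's) goes from -2.9 kcal/mol to -1.7 kcal/mol and so moves by 1.2 kcal/mol.

With 128 pairs of 92 reactions of this class counted, a barrier's move has a median size of 4.3 kcal/mol, a gap's move one of 0.4 kcal/mol, and eight of ten gaps move by no more than 0.8 kcal/mol; counted over the 67 pairs whose gap is called in electronic energy: the same order in free energy in 53, the other order in none, too close to call in 14; the count holds this pair too.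

Turning to a further pair of the class, carry the gap over from electronic energy to free energy unchanged and allow 0.8 kcal/mol, which covers eight cases of ten; the barriers themselves move at least twice as far: 4.3 kcal/mol in the median against 0.4 kcal/mol; these numbers leave aside how near the harmonic treatment comes to the truth.

For this pair the gap's move is 1.2 kcal/mol: beyond the 0.8 kcal/mol of eight in ten; and the order stands: the lower barrier is the methoxy member's in electronic energy and in free energy.

How often such an estimate holds was counted on some computed cases of the class; for further cases it may hold less often.

Outside that comparison, on the same geometries, the more reliable ωB97M-V/def2-TZVP gives electronic barriers of 37.0 kcal/mol for the (methoxycarbonyl)methyl member and 34.6 kcal/mol for the methoxy member.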